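`CO[B:8](OC)[C@H:6]1[CH:5]=[CH:4][C:2](c2ccncc2)=[CH:9]1`

B8-C5 has to be made and B8-C6 has to be broken in the step `CO[B:8](OC)[C@H:6]1[CH:5]=[CH:4][C:2](c2ccncc2)=[CH:9]1>>CO[B:8](OC)[C@@H:5]1[CH:6]=[CH:9][C:2](c2ccncc2)=[CH:4]1`. The step drawn here, read from left to right, is a [1,5]-sigmatropic shift of a boryl group around a cyclopentadiene ring. The two sides of this step are mirror images of one molecule, which a drawing without stereo marks does not show: the step is degenerate.

What is the reactant? Its core is a five-membered carbocycle, running C6, C5, C4, C2, C9 and back to C6. C6 is the one saturated ring carbon, and it bears one hydrogen and the boron atom B8. B8 carries two methoxy groups, which gives it three substituents in all, with C6 as the only carbon among them. The double bonds of the ring are C5-C4 and C2-C9.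

What sits on the other ring atoms? C5, C4 and C9 bear one hydrogen each. C2 bears a pyridine ring, joined through the carbon opposite the ring nitrogen.

Where does the boron go? B8 leaves C6 for C5, the ring neighbour of C6 that is a double-bond carbon in the reactant.

What happens to the double bonds? C5-C4 drops to a single bond, and C2-C9 drops to a single bond. C6-C9 rises to a double bond, and C4-C2 rises to a double bond.

What is new in the product? C5 is now the saturated ring carbon, bearing one hydrogen and B8. C6 bears one hydrogen and no boron. C4 now stands between C5 and the pyridine-bearing C2, the place that C9 holds between C6 and C2 in the reactant.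

Geometries from B3LYP-D3(BJ)/def2-SVP; on them electronic energies in the gas phase, barriers from the reactant at its lowest located minimum. +0.7 kcal/mol: by so much this step's barrier moves from B3LYP/def2-SVP, 15.2 kcal/mol, to B3LYP-D3(BJ)/def2-SVP, 15.9 kcal/mol. For that change the class's median is 0.0 kcal/mol over 61 steps computed alike; eight of ten lie between -0.9 kcal/mol and +0.8 kcal/mol; this step lies inside that span. In the median the class hardly moves, by 0.0 kcal/mol: what matters is the allowance; for a next step computed alike expect the barrier at B3LYP-D3(BJ)/def2-SVP within 0.9 kcal/mol of its barrier at B3LYP/def2-SVP plus the class's median: of the steps counted, eight of ten or more bear that out. Taken as it is, this step's barrier at B3LYP/def2-SVP misses the one at B3LYP-D3(BJ)/def2-SVP by 0.7 kcal/mol; the sum with the median, 15.2 kcal/mol, is 0.7 kcal/mol off, within the allowance. This step is itself among the 61 steps counted.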